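`CC(=O)[C:2](C(C)=O)=[S+:4][O-:9].FC(F)(F)[C:8]#[CH:3]`

Two acetyl groups sit on C2, the carbon doubly bonded to S4; S4 bears a formal positive charge and carries O9, which bears a formal negative charge. On the other partner a trifluoromethyl group sits on C8, and C3, the other end of the triple bond, carries a hydrogen: `CC(=O)[C:2](C(C)=O)=[S+:4][O-:9].FC(F)(F)[C:8]#[CH:3]>>CC(=O)[C:2]1(C(C)=O)[S:4][O:9][C:8](C(F)(F)F)=[CH:3]1`. As drawn, from left to right, this step is a 1,3-dipolar cycloaddition of a sulfine (a thiocarbonyl oxide) to an alkyne.

Reading the two sides against each other, two bonds form, C2-C3 and O9-C8. C2-S4 drops to a single bond, and C3-C8 is drawn triple on the left and double on the right. In the product C2, S4, O9, C8 and C3 stand in a five-membered ring, with both acetyl groups still on C2 and the trifluoromethyl group still on C8.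

At the saddle point the reacting atoms form a ring of five atoms. That saddle point and the minima on both sides were optimised at B3LYP-D3(BJ)/def2-SVP, and every other level named below is a single point on those geometries. What follows concerns this one saddle point alone. How high is the barrier at the level of the geometries, how high at each of the other levels, and how far apart do the numbers lie?

Unless something else is named, barriers are counted from the separated molecules and given in electronic energy, in the gas phase, at B3LYP-D3(BJ)/def2-SVP. The calculation finds a barrier that comes to 10.7 kcal/mol in electronic energy above the separated molecules at B3LYP-D3(BJ)/def2-SVP in the gas phase. A single point on the same structures brings a barrier that comes to 15.0 kcal/mol in electronic energy above the separated molecules at M06-2X/6-311+G(d,p)//B3LYP-D3(BJ)/def2-SVP in the gas phase. The remaining level yields a barrier that comes to 17.5 kcal/mol in electronic energy above the separated molecules at PBE0-D3(BJ)/def2-TZVP//B3LYP-D3(BJ)/def2-SVP in the gas phase.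

What energy separates the two sides of the step? The step as a whole carries a -64.8 kcal/mol reaction energy in electronic energy between the separate, relaxed molecules of the two sides at B3LYP-D3(BJ)/def2-SVP in the gas phase. The first single point has a -65.6 kcal/mol reaction energy in electronic energy between the separate, relaxed molecules of the two sides at M06-2X/6-311+G(d,p)//B3LYP-D3(BJ)/def2-SVP in the gas phase. The remaining level has a -57.4 kcal/mol reaction energy in electronic energy between the separate, relaxed molecules of the two sides at PBE0-D3(BJ)/def2-TZVP//B3LYP-D3(BJ)/def2-SVP in the gas phase.

How far does each single-point barrier lie from the barrier at the level of the geometries? Set against B3LYP-D3(BJ)/def2-SVP, M06-2X/6-311+G(d,p)//B3LYP-D3(BJ)/def2-SVP raises the barrier, counted from the separated molecules, by 4.3 kcal/mol; both barriers are in electronic energy in the gas phase. For the remaining level, set against B3LYP-D3(BJ)/def2-SVP, PBE0-D3(BJ)/def2-TZVP//B3LYP-D3(BJ)/def2-SVP raises the barrier, counted from the separated molecules, by 6.8 kcal/mol; both barriers are in electronic energy in the gas phase. Outside that comparison, for steps of this kind the more reliable ωB97M-V/def2-TZVP puts the reaction energy about 10 kcal/mol higher than M06-2X/6-311+G(d,p) does, which would make it about -56 kcal/mol for this step. ωB97M-V/def2-TZVP also gives this step a barrier of 20.3 kcal/mol.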